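The bonds to make and break stand on the board in `[CH:3]#[CH:2].c1coc([S:6][OH:9])c1>>c1coc([S@@:6]([CH:2]=[CH2:3])=[O:9])c1`: C3-H9 and C2-S6 form, and O9-H9 breaks. The step drawn here, read from left to right, is a syn addition of a sulfenic acid to an alkyne over five centres, giving the vinyl sulfoxide. Partner A is `[CH:3]#[CH:2]`, which bears C2 and C3, and partner B is `[OH:9][S:6]c1ccco1`, which bears H9, S6 and O9.

Let us read the drawing slowly. S6 bears O9 and a furan ring, joined through the ring carbon next to the ring oxygen, and O9 bears H9. C2 and C3 are linked to each other, and each carries one hydrogen. On the right of the arrow, S6 holds O9 by a double bond, and C3-C2 is drawn double, with S6 on C2 and the former H9 on C3.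

That leaves us with questions. Does the path stop at an intermediate on the way across? How far has each bond come at the saddle point? Which partner gives up electrons, and what does it cost to bend each one into shape? Then, how high is the climb, and where does the step end?

We take the path itself now. The path has a single stage, and the saddle point carries a single imaginary frequency of 1007i cm-1. What moves in that mode? C3-H9 makes up 53% of the stretching of the three forming and breaking bonds in the imaginary mode, O9-H9 makes up 47% of the stretching of the three forming and breaking bonds in the imaginary mode, and C2-S6 makes up 1% of the stretching of the three forming and breaking bonds in the imaginary mode.

Now the geometry. The optimised structure has C3-H9 at 1.43 Å and C2-S6 at 2.38 Å and O9-H9 at 1.17 Å at the transition state. We set these beside the ends of the path, with an O9-H9 distance of 0.98 Å at the reactant end of the path, a C3-H9 distance of 1.10 Å at the product end of the path and a C2-S6 distance of 1.82 Å.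

Charges are IAO charges and bond orders are Wiberg bond orders in the IAO basis, at B3LYP-D3(BJ)/def2-SVP. With that on the board, how far has each bond come? The bond order of C3-H9 at the transition state, 0.37, and that of C2-S6, 0.37, are about the same. At the transition state, O9-H9 and C3-H9 are about equally far along. The three forming and breaking bonds have made 41% of their change in bond order on average at the transition state, and the structure shows a synchronicity of 0.97 at the transition state. Where does that place the saddle point between reactant and product? The transition state is central.

Which partner gives electrons? Partner B has given up 0.14 e of charge at the transition state, and partner A has taken up 0.14 e of charge at the transition state. C3, the carbon that takes H9, carries -0.20 e on C3 at the reactant end of the path and then -0.32 e on C3 at the transition state. S6, for its part, carries 0.38 e on S6 at the reactant end of the path and then 0.68 e on S6 at the transition state.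

Now we come to the energies. The setting, unless another is named: electronic energy, ωB97M-V/def2-TZVP//B3LYP-D3(BJ)/def2-SVP, the gas phase, with a barrier measured from the complex of the two partners. What does it cost to bend each partner into shape? The electronic distortion energy of partner B at B3LYP-D3(BJ)/def2-SVP in the gas phase, 23.3 kcal/mol, is larger than that of partner A, 17.0 kcal/mol. Against that cost stands an electronic interaction energy of -28.2 kcal/mol between the two distorted partners at the transition state at B3LYP-D3(BJ)/def2-SVP in the gas phase.

How high is the climb? The calculation gives a barrier of 23.3 kcal/mol at ωB97M-V/def2-TZVP//B3LYP-D3(BJ)/def2-SVP in the gas phase, in electronic energy, above the complex of the two partners. And where does it end? The step closes with a -20.5 kcal/mol reaction energy at ωB97M-V/def2-TZVP//B3LYP-D3(BJ)/def2-SVP in the gas phase, in electronic energy, between the minima at the two ends of the path.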